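The question asks which bonds change in the step `Fc1ccccc1[C@@H:1]1[CH:5]=[CH:9][CH:3]=[CH:4]1>>Fc1ccccc1[C:1]1=[CH:5][CH:9]=[CH:3][CH2:4]1` and how high its barrier is.

C1 is the one saturated carbon of the five-membered ring: it carries the fluorophenyl group and the hydrogen H1. The fluorine stands on the aryl carbon adjacent to the one bonded to C1. The ring neighbours of C1 are C5 and C4, each with one hydrogen of its own. C5 is doubly bonded to C9, C4 is doubly bonded to C3, and the single bond C9-C3 joins these two double bonds, so the ring as drawn is a cyclopentadiene with its substituent on the saturated carbon.

H1 is the atom to watch. On the product side it stands on C4, a ring neighbour of C1, so the hydrogen passes from one ring carbon to the adjacent one: H1-C1 breaks and H1-C4 forms. The double bonds of the ring shift with it: C1-C5 rises to a double bond, C9-C3 rises to a double bond, C5-C9 drops to a single bond and C3-C4 drops to a single bond. C1 ends up as a ring carbon with no hydrogen, bonded to the aryl group and doubly bonded to C5. C4 ends up as the saturated ring carbon, with two hydrogens: the former H1 and the one it had. No carbon-carbon bond breaks, the ring keeps its five atoms, and the fluorophenyl group stays as drawn. The product is again a cyclopentadiene, now with the aryl group on a carbon of one of its double bonds.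

No structure was relaxed in a solvent: each number there rests on single points at the gas-phase geometries and is set against the gas phase; energies are electronic, at B3LYP-D3(BJ)/def2-SVP, the barrier counted from the minimum at the reactant end of the path; 0.5 kcal/mol or less counts as about the same. The shift of H1 from C1 to C4 has a barrier of 22.4 kcal/mol in the gas phase. With the conductor-like model, acetonitrile lowers the barrier by 0.5 kcal/mol; toluene lowers it by 0.3 kcal/mol: both count as about the same as in the gas phase. With SMD, acetonitrile lowers the barrier by 1.0 kcal/mol; toluene lowers it by 0.6 kcal/mol. The conductor-like model and SMD lie within 0.5 kcal/mol of each other in the barrier, for each solvent. The charges are IAO charges. The named atoms are the five ring carbons C1, C5, C9, C3 and C4 and the hydrogen H1, and the bonds that change at them are H1-C4, which forms, H1-C1, which breaks, C1-C5 and C9-C3, which rise to double bonds, and C5-C9 and C3-C4, which drop to single bonds. The named atoms bear 0.20 e more charge, whatever its sign, at the transition state than at the reactant end of the path. In every 100 steps computed alike whose named atoms bear over 0.10 e more charge, signs aside, at the transition state, acetonitrile in the conductor-like model lowers the barrier in 64, raises it in 16 and leaves it about the same in 20: this step belongs to the 20 with about the same barrier; in SMD acetonitrile lowers this step's barrier.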